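`CC[C:1]#[N+:5][N-:2]C.N#C/[CH:9]=[CH:8]\C#N`

Which bonds have to be made and broken, at C1, C9, N2 and C8 and along C1-N5 and C9-C8, in `CC[C:1]#[N+:5][N-:2]C.N#C/[CH:9]=[CH:8]\C#N>>CC[C:1]1=[N:5][N:2](C)[C@H:8](C#N)[C@@H:9]1C#N`?

The step drawn here, read from left to right, is a 1,3-dipolar cycloaddition of a nitrile imine to an alkene.

What is each molecule? The nitrile imine is a chain that runs from C1 through N5 to N2. C1 carries an ethyl group and is triply bonded to N5, which bears the formal positive charge. N2 bears the formal negative charge and a methyl group. In the alkene, C9 and C8 are doubly bonded, each carries one hydrogen and one cyano group, and the two cyano groups are drawn cis.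

Which bonds are new? Two bonds form. C1-C9 joins the carbon end of the nitrile imine to one alkene carbon, and N2-C8 joins its nitrogen end to the other. No bond breaks outright.

Which bonds change their order as drawn? C1-N5 drops from a triple bond to a double bond, and C9-C8 drops to a single bond. N5-N2 is drawn as a single bond on both sides of the arrow, and the formal charges on N5 and N2 are absent from the product.

What is new in the product? It is a neutral five-membered ring made of C1, N5, N2, C8 and C9. C1 bears the ethyl group and N2 the methyl group. C8 and C9 each bear one hydrogen and one cyano group, and both are drawn as stereocentres.

The geometries come from B3LYP-D3(BJ)/def2-SVP; the barriers, electronic energies in the gas phase, count from the complex of the two partners.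

From the separated molecules this step's barrier at M06-2X/def2-TZVP reads -4.4 kcal/mol: the minus sign means that the saddle point lies below them; they first bind to a complex 8.6 kcal/mol below them, and from that complex the barriers here are counted.

At M06-2X/def2-TZVP this step's barrier is 4.2 kcal/mol, at ωB97M-V/def2-TZVP 3.4 kcal/mol: a move by -0.8 kcal/mol.

Eight of ten of the 285 steps of its class computed alike show a move between -1.4 kcal/mol and -0.5 kcal/mol, with a median of -1.0 kcal/mol: this step lies inside that span.

A next step of this class computed alike: its barrier at M06-2X/def2-TZVP plus the class's median, give or take 0.5 kcal/mol, is what to expect at ωB97M-V/def2-TZVP: it held in eight of ten or more of these steps.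

This step's own sum, 3.2 kcal/mol, misses its barrier at ωB97M-V/def2-TZVP by 0.2 kcal/mol: within the allowance; without the median added the miss is 0.8 kcal/mol; this step is one of the 285 steps counted.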